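`NC[CH:9](C[CH:4]=[O:7])[OH:1]`

The reactant is an open chain of four carbons, with an aldehyde group at C4 on one end and an amino group on the terminal carbon at the other. C9 carries a hydroxyl group, made up of O1 and H1, along with the hydrogen H9 and the aminomethyl group. A methylene carbon links C9 to C4. The step as drawn is `NC[CH:9](C[CH:4]=[O:7])[OH:1]>>NC[C:9](C[CH2:4][OH:7])=[O:1]`. Sorted by what happens to the bonds, this step stands with steps that start from one molecule, from two public data sets, recomputed at one level, in which likewise a carbon-hydrogen bond forms, a hydrogen-oxygen bond forms, a carbon-hydrogen bond breaks, a hydrogen-oxygen bond breaks, a carbon-oxygen single bond becomes a double bond and a carbon-oxygen double bond becomes a single bond. The class takes in which changing bonds share an atom and leaves out all else in a structure; in size the members go up to 10 non-hydrogen atoms.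

Which bonds change? H9 passes from C9 to C4: C9-H9 breaks and C4-H9 forms. H1 passes from O1 to O7: O1-H1 breaks and O7-H1 forms. C9-O1 rises to a double bond, and C4-O7 drops to a single bond.

What is new in the product? C9 is now a ketone carbon, standing between the aminomethyl group and the methylene carbon. C4 is now the carbon of a primary alcohol, bearing the former H9 and the hydroxyl group made up of O7 and the former H1.

What shape do the reacting atoms take at the saddle point? C9, H9, C4, O7, H1 and O1 form a ring of six atoms.

In this class one molecule passes through the saddle point; level, geometries and harmonic frequencies: B3LYP-D3(BJ)/def2-SVP, gas phase; both barriers count from the minimum at the reactant end of the path. A barrier with zero-point energy is the electronic barrier plus the change in the energy that vibrations retain at absolute zero. This step's barrier is 53.9 kcal/mol in electronic energy and 49.2 kcal/mol with zero-point energy: a correction of -4.7 kcal/mol. The class is counted over 76 steps: their median correction is -4.2 kcal/mol, and four in five of them fall between -5.1 kcal/mol and -3.3 kcal/mol; the step told here lies inside that range. An estimate for a further step of the class: its electronic barrier with 4.2 kcal/mol taken off, give or take 0.9 kcal/mol; at least four counted steps in five bear that out. For this step the median correction gives 49.7 kcal/mol, the computed barrier 49.2 kcal/mol: a gap of 0.5 kcal/mol, inside the margin.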